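Student: How high is the barrier when this azide adds to this enal, and what does the transition state look like?

Let us start with what a forecaster had in hand when asked the same thing. It saw the two drawn molecules, the product, the bonds that change, the method and the medium. It saw none of the computed values. The reaction is `N#CC[N:5]=[N+:2]=[N-:7].O=C[CH:9]=[CH2:1]>>N#CC[N:5]1[N:2]=[N:7][C@@H:9](C=O)[CH2:1]1`, and partner A is `N#CC[N:5]=[N+:2]=[N-:7]`, which bears N2, N5 and N7, and partner B is `[CH2:1]=[CH:9]C=O`, which bears C1 and C9. In the azide, N5 carries the cyanomethyl group, N2 is the middle nitrogen and N7 is the bare end. In the enal, C9 carries the formyl group and C1 is the methylene end. N5-C1 forms and N7-C9 forms, so a ring of five atoms closes, made of three nitrogens and two carbons.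

From the structures alone, the forecaster reasoned as follows. It thought that the cyanomethyl group would draw electron density out of the azide. It thought that the formyl group would bring down the empty orbital of the alkene. The forecaster concluded that the main interaction should be donation from the filled orbital of the azide into that empty orbital, which it expected to be largest at C1. The forecaster judged N5 to be the nucleophilic end, so it expected N5-C1 to be the shorter of the two new contacts and N7-C9 the longer. For the barrier, it reasoned that the linear azide would have to bend, that the cyanomethyl group would add something to the cost and that the formyl group would take something away. The forecaster assumed a strongly exothermic reaction, and it guessed that the transition state would be early.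

Now to the calculation, geometry before energy. At the saddle point the reacting atoms form a ring of five atoms, the enal is s-cis, and the structure has a single imaginary frequency of 395i cm-1. The optimised structure shows N5-C1 measuring 2.01 Å at the transition state. For this contact, the forecast of 2.18 Å for N5-C1 came out 0.17 Å too long. The other new bond appears with N7-C9 measuring 2.30 Å. The forecast of 2.36 Å for N7-C9 came out 0.06 Å too long, which counts as a hit. For scale, the finished ring has N5-C1 measuring 1.47 Å at the product end of the path and N7-C9 measuring 1.50 Å.

Next comes the energy, and a convention is needed for it: the level is ωB97M-V/def2-TZVP//B3LYP-D3(BJ)/def2-SVP in the gas phase and the energies are given in electronic energy with zero-point energy, unless something else is named; a barrier is counted from the separated molecules. The climb comes out as a 17.4 kcal/mol barrier in electronic energy with zero-point energy above the separated molecules at ωB97M-V/def2-TZVP//B3LYP-D3(BJ)/def2-SVP in the gas phase. On the height, the blind forecast of 20.5 kcal/mol for the barrier in electronic energy with zero-point energy above the separated molecules at ωB97M-V/def2-TZVP//B3LYP-D3(BJ)/def2-SVP in the gas phase came out 3.1 kcal/mol too high. Across the whole step the calculation finds a reaction energy in electronic energy with zero-point energy between the separate, relaxed molecules of the two sides at ωB97M-V/def2-TZVP//B3LYP-D3(BJ)/def2-SVP in the gas phase that comes to -26.1 kcal/mol.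

The remaining question is how far the bonds have come at the saddle point. A word on terms: by bond order is meant the Wiberg bond order in the IAO basis, by charge the IAO charge, at B3LYP-D3(BJ)/def2-SVP. The two new bonds show a bond order of 0.41 for N5-C1 at the transition state and a bond order of 0.28 for N7-C9. Within the old framework there is a bond order of 1.38 for N5-N2, a bond order of 2.18 for N2-N7 and a bond order of 1.48 for C1-C9. As a measure of progress, the two forming bonds have made 36% of their change in bond order on average. Regarding the position of the saddle point on the path, the blind forecast that the transition state would be early holds: the transition state is early.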